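`CC[C:5]#[N+:7][CH2-:6].C[C:1]#[C:4]c1cccnc1`

The bonds I have to make are C5-C1 and C6-C4, and I read them off this drawing: `CC[C:5]#[N+:7][CH2-:6].C[C:1]#[C:4]c1cccnc1>>CC[C:5]1=[N:7][CH2:6][C:4](c2cccnc2)=[C:1]1C`. The step drawn here, read from left to right, is a 1,3-dipolar cycloaddition of a nitrile ylide to an alkyne. The ylide `[CH2-:6][N+:7]#[C:5]CC` brings three reacting atoms in a row: C5, N7 and C6. C5 carries an ethyl group and a triple bond to N7, which bears the positive charge. C6 is a methylene end with two hydrogens and the negative charge, singly bonded to N7. The alkyne `C[C:1]#[C:4]c1cccnc1` has its triple bond between C1 and C4. C1 carries a methyl group. C4 carries a pyridine ring, attached through the ring carbon one atom removed from the ring nitrogen. The product `CC[C:5]1=[N:7][CH2:6][C:4](c2cccnc2)=[C:1]1C` is a neutral five-membered ring made of C5, N7, C6, C4 and C1. The new bond C5-C1 joins the ethyl-bearing carbon to the methyl-bearing alkyne carbon, and the new bond C6-C4 joins the methylene carbon to the pyridine-bearing alkyne carbon. No atom leaves its partner, but both triple bonds are gone from the drawing: C1-C4 is a double bond in the ring, and C5 is joined to N7 by a double bond, an imine. Both formal charges are gone as well. Each reaction energy is taken between the separate, relaxed molecules of the two sides; only the level of the energy changes: the geometries are those of B3LYP-D3(BJ)/def2-SVP; the energies are electronic, in the gas phase. From M06-2X/def2-TZVP to ωB97M-V/def2-TZVP this step's reaction energy goes from -89.7 kcal/mol to -95.0 kcal/mol: a shift of -5.3 kcal/mol. For this class (296 counted steps), the same change of level shifts the reaction energy by -4.8 kcal/mol in the median, by -5.7 kcal/mol to -4.2 kcal/mol in eight of ten; among those counted, this step lies inside that span. As to a further step of the class, the estimate of the reaction energy at ωB97M-V/def2-TZVP is the value at M06-2X/def2-TZVP less 4.8 kcal/mol, usually to within 0.9 kcal/mol (how far the span above reaches from its median); such a margin covers the move from one level to the other and says nothing of the error left at the second. Applied to this step, the rule turns -89.7 kcal/mol into -94.5 kcal/mol (less 4.8 kcal/mol); at ωB97M-V/def2-TZVP the calculation gives -95.0 kcal/mol; the difference, 0.5 kcal/mol, is inside the margin.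

How often such an estimate holds was counted on some computed cases of the class; for further cases it may hold less often.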